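In `[H]/N=[C:5](/C)[CH:1](N)[C:8](C)=[O:2]` the carbon C1 bears an amino group and one hydrogen, and it stands between two unsaturated carbons. On one side is C5, the carbon of an imine that also carries a methyl group and whose nitrogen holds a hydrogen. On the other side is C8, the carbon of a ketone, with its own methyl group and the oxygen O2. In `[H]/N=[C:5](/C)[O:2]/[C:8](C)=[CH:1]/N` the imine carbon is attached to O2, while C1 keeps its amino group and its hydrogen. Reading the two drawings against each other gives the list of changes. C5-O2 forms. C5-C1 breaks. C8-C1 rises to a double bond. C8-O2 drops to a single bond. The imine unit is thus handed from carbon to oxygen across the C1-C8-O2 chain, and the ketone becomes an enol-type ether with the amino group on its alkene end. At the saddle point the reacting atoms C5, C1, C8 and O2 form a ring of four atoms.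

The saddle point and the minima on both sides of it were optimised at B3LYP-D3(BJ)/def2-SVP in the gas phase; each further level enters as an energy evaluation on those structures. How high is the barrier for this shift of the imine carbon? What is the energy of the product end relative to the reactant end? By how much does each number differ from one level to the next? A convention comes before the energies: unless something else is named, an energy here is an electronic energy at B3LYP-D3(BJ)/def2-SVP in the gas phase, and a barrier is counted from the minimum at the reactant end of the path. For the climb to the four-membered saddle point the geometry's own level yields a barrier of 58.7 kcal/mol in electronic energy above the minimum at the reactant end of the path at B3LYP-D3(BJ)/def2-SVP in the gas phase. Between the two ends of the path it yields a reaction energy of 6.5 kcal/mol in electronic energy between the minima at the two ends of the path at B3LYP-D3(BJ)/def2-SVP in the gas phase.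

The nearest level by name leaves out the dispersion term. There the calculation finds a barrier of 58.4 kcal/mol in electronic energy above the minimum at the reactant end of the path at B3LYP/def2-SVP//B3LYP-D3(BJ)/def2-SVP in the gas phase. As for the term itself, at B3LYP-D3(BJ)/def2-SVP, in electronic energy, the D3(BJ) dispersion term moves the barrier, counted from the minimum at the reactant end of the path, by 0.3 kcal/mol, which counts as about the same. The energy between the two ends comes out as a reaction energy of 5.4 kcal/mol in electronic energy between the minima at the two ends of the path at B3LYP/def2-SVP//B3LYP-D3(BJ)/def2-SVP in the gas phase.

Next comes the M06-2X/def2-TZVP level, with a barrier of 63.9 kcal/mol in electronic energy above the minimum at the reactant end of the path at M06-2X/def2-TZVP//B3LYP-D3(BJ)/def2-SVP in the gas phase. Against the geometry's own level, in electronic energy in the gas phase, the change from B3LYP-D3(BJ)/def2-SVP to M06-2X/def2-TZVP//B3LYP-D3(BJ)/def2-SVP raises the barrier, counted from the minimum at the reactant end of the path, by 5.2 kcal/mol. The same single points give a reaction energy of 6.5 kcal/mol in electronic energy between the minima at the two ends of the path at M06-2X/def2-TZVP//B3LYP-D3(BJ)/def2-SVP in the gas phase.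

The remaining level is ωB97M-V/def2-TZVP, where the saddle point stands at a barrier of 63.6 kcal/mol in electronic energy above the minimum at the reactant end of the path at ωB97M-V/def2-TZVP//B3LYP-D3(BJ)/def2-SVP in the gas phase. The two ends of the path are separated by a reaction energy of 9.1 kcal/mol in electronic energy between the minima at the two ends of the path at ωB97M-V/def2-TZVP//B3LYP-D3(BJ)/def2-SVP in the gas phase. Set against the starting level, in electronic energy in the gas phase, the change from B3LYP-D3(BJ)/def2-SVP to ωB97M-V/def2-TZVP//B3LYP-D3(BJ)/def2-SVP raises the barrier, counted from the minimum at the reactant end of the path, by 4.8 kcal/mol.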